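How high is the barrier of the step `CS[C:1](=[S:4])[O:8][c:2]1ccc(COC(C)=O)cc1>>CS[C:1]([S:4][c:2]1ccc(COC(C)=O)cc1)=[O:8]` at each of six levels of theory, and how far does each value lie from the one at the level of the geometry?

C2-S4 has to form and C2-O8 has to break, so the aryl group leaves O8 and ends on S4. Around C1 the drawn bonds change as well: O8-C1 rises to a double bond and C1-S4 drops to a single bond. C1 keeps its methylthio group throughout, and the acetoxymethyl group stands para to the aryl carbon C2 on both sides of the arrow. As drawn, from left to right, this step is a 1,3 shift of an aryl group from oxygen to sulfur in O-aryl thiono compounds.

The saddle point and the minima on both sides were optimised at B3LYP-D3(BJ)/def2-SVP, and each of the five other levels is a single point on those structures. What barrier does each level give? What reaction energy? And what separates each single point from the level of the geometry? Energies are given in electronic energy at B3LYP-D3(BJ)/def2-SVP in the gas phase and a barrier is counted from the reactant at its lowest located minimum, unless something else is named.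

In the calculation, the step has a 40.0 kcal/mol barrier above the reactant at its lowest located minimum, in electronic energy at B3LYP-D3(BJ)/def2-SVP in the gas phase. The first single point yields a 39.5 kcal/mol barrier above the reactant at its lowest located minimum, in electronic energy at B3LYP/6-31G(d)//B3LYP-D3(BJ)/def2-SVP in the gas phase. The second brings a 43.3 kcal/mol barrier above the reactant at its lowest located minimum, in electronic energy at M06-2X/6-311+G(d,p)//B3LYP-D3(BJ)/def2-SVP in the gas phase. The third assigns the step a 43.9 kcal/mol barrier above the reactant at its lowest located minimum, in electronic energy at M06-2X/def2-TZVP//B3LYP-D3(BJ)/def2-SVP in the gas phase. With the fourth comes a 40.9 kcal/mol barrier above the reactant at its lowest located minimum, in electronic energy at PBE0-D3(BJ)/def2-SVP//B3LYP-D3(BJ)/def2-SVP in the gas phase. The fifth returns a 41.9 kcal/mol barrier above the reactant at its lowest located minimum, in electronic energy at ωB97X-D/def2-TZVP//B3LYP-D3(BJ)/def2-SVP in the gas phase.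

Now the two ends of the path, the thiono reactant and the product with its new carbonyl group. The optimised structures have a reaction energy of -13.3 kcal/mol between the reactant and the product, each at its lowest located minimum, in electronic energy at B3LYP-D3(BJ)/def2-SVP in the gas phase. The first single point yields a reaction energy of -12.8 kcal/mol between the reactant and the product, each at its lowest located minimum, in electronic energy at B3LYP/6-31G(d)//B3LYP-D3(BJ)/def2-SVP in the gas phase. The second brings a reaction energy of -13.5 kcal/mol between the reactant and the product, each at its lowest located minimum, in electronic energy at M06-2X/6-311+G(d,p)//B3LYP-D3(BJ)/def2-SVP in the gas phase. The third assigns the step a reaction energy of -13.6 kcal/mol between the reactant and the product, each at its lowest located minimum, in electronic energy at M06-2X/def2-TZVP//B3LYP-D3(BJ)/def2-SVP in the gas phase. With the fourth comes a reaction energy of -13.5 kcal/mol between the reactant and the product, each at its lowest located minimum, in electronic energy at PBE0-D3(BJ)/def2-SVP//B3LYP-D3(BJ)/def2-SVP in the gas phase. The fifth returns a reaction energy of -15.3 kcal/mol between the reactant and the product, each at its lowest located minimum, in electronic energy at ωB97X-D/def2-TZVP//B3LYP-D3(BJ)/def2-SVP in the gas phase.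

What remains is the barrier at each single point, set beside the barrier at the level of the geometry. For the first single point, with B3LYP-D3(BJ)/def2-SVP as the reference, B3LYP/6-31G(d)//B3LYP-D3(BJ)/def2-SVP moves the barrier, counted from the reactant at its lowest located minimum, by no more than 0.5 kcal/mol, in electronic energy in the gas phase: the two values count as about the same. Turning to the second, with B3LYP-D3(BJ)/def2-SVP as the reference, M06-2X/6-311+G(d,p)//B3LYP-D3(BJ)/def2-SVP gives a barrier, counted from the reactant at its lowest located minimum, that is 3.3 kcal/mol higher, in electronic energy in the gas phase. As for the third, with B3LYP-D3(BJ)/def2-SVP as the reference, M06-2X/def2-TZVP//B3LYP-D3(BJ)/def2-SVP gives a barrier, counted from the reactant at its lowest located minimum, that is 3.9 kcal/mol higher, in electronic energy in the gas phase. For the fourth, with B3LYP-D3(BJ)/def2-SVP as the reference, PBE0-D3(BJ)/def2-SVP//B3LYP-D3(BJ)/def2-SVP moves the barrier, counted from the reactant at its lowest located minimum, by no more than 0.9 kcal/mol, in electronic energy in the gas phase: the two values count as about the same. And for the fifth, with B3LYP-D3(BJ)/def2-SVP as the reference, ωB97X-D/def2-TZVP//B3LYP-D3(BJ)/def2-SVP gives a barrier, counted from the reactant at its lowest located minimum, that is 1.9 kcal/mol higher, in electronic energy in the gas phase.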